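Student: Here is my reaction, `[CH:10]([C@@H]1C(C)([C@@H]2CC[C@@]1(COc1ccc(cc1)OC)O2)C)=[O:11].[C:9]1(=[CH:5]COCC1)[N:1]1CCC[C@H]1[C:6]([OH:2])=O>>c1cc(ccc1OC)OC[C@]12[C@@H](C(C)(C)[C@@H](O2)CC1)[C@H:10]([OH:11])[C@H:5]1/[C:9](=[N+:1]2\CCC[C@H]2[C:6](=O)[O-:2])CCOC1`: how high is its barrier, and what does its transition state look like?

Tutor: The forecaster pictured a cyclic transition state in which C5 would attack C10 while the acid group would deliver H2 to O11. The forecaster reasoned that the acid would activate the carbonyl group and that it would neutralise the developing alkoxide in the gas phase. That internal help should keep the barrier low. The forecaster reasoned that two quaternary carbons beside the ring carbon bearing C10 would hinder approach to it. It argued that the ring oxygen of the enamine would slightly weaken C5 as a nucleophile through induction. Both effects should lift the barrier above that of a simple aldehyde.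

Next came the geometry. The forecaster expected a fairly late transition state, since it reasoned that a zwitterionic product would not lie strongly downhill in the gas phase. The new C10-C5 bond should be well developed at the transition state, somewhere between a long-range contact and a finished bond. The proton H2 should be in flight there and largely transferred, since the forecaster thought that the alkoxide charge would build rapidly. It should lie between the two oxygens and lean toward O11.

Now let us turn to the calculation, and take the drawn structures first. In kind, the step is an addition of a proline enamine to an aldehyde.

In the pyranone proline enamine, C9 carries N1 of the proline ring and a double bond to C5, and the carboxylic acid holds H2 on O2. In the substrate, C10 is the aldehyde carbon, with its double bond to O11. In the product, C5 is bonded to C10 and the former H2 sits on O11. Two bonds form, C10-C5 and O11-H2, and H2-O2 breaks. C9-C5 falls to a single bond, C10-O11 becomes a single bond, and N1-C9 becomes double. The product carries a positive charge on N1 and a negative charge on O2.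

The energies and structures are those of the neural network potential OrbMol v2. Values are gas-phase electronic energy, counted from the partners' complex.

So, to your first question: the step has a barrier that comes to 11.5 kcal/mol. The blind guess of 13.0 kcal/mol for the barrier lay 1.5 kcal/mol too high. For the whole step there is a reaction energy of -1.7 kcal/mol between the minima at either end. A single conformer and arrangement of the partners was followed, and a lower one may exist.

Your second question needs a look inside the saddle point. The Wiberg bond orders are those of GFN2-xTB. Around the enamine and the aldehyde, the structure shows a C9-C5 bond order of 1.33 at the transition state, an N1-C9 bond order of 1.38 and a C10-O11 bond order of 1.41. Around the acid group, it shows an O2-C6 bond order of 1.25.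

Take the new carbon-carbon bond next. The product has C10-C5 at 1.58 Å at the end of the path. Beside this stands a C10-C5 bond order of 0.43 at the saddle point, with C10-C5 measuring 1.99 Å in the transition state. The guess of 2.00 Å for C10-C5 turned out 0.01 Å too long.

The proton remains. Its bond to O2 has an H2-O2 bond order of 0.63, and the lengths are H2-O2 at 0.99 Å in the path's first minimum and H2-O2 at 1.06 Å at the saddle. Its bond to O11 has an O11-H2 bond order of 0.21, and the lengths are O11-H2 at 1.00 Å in the path's last minimum and O11-H2 at 1.42 Å in the transition structure. The guess of 1.20 Å for O11-H2 was 0.22 Å too short. The potential was trained to match ωB97M-V with def2-TZVPD. The energy of the saddle point was lowered by three tenths of a kcal/mol, a shift fitted to DFT on steps of this kind. Electronic energies include no zero-point energy, while a hydrogen moves in this step.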